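How does this sulfinate become its sulfone, and what should I allow for on the barrier of a next step like it?

Start with the groups at the reacting atoms in the step as drawn: `C[S@@:8](=O)[O:6][CH2:2][C:7](c1ccccn1)=[CH2:1]>>C[S:8](=O)([CH2:1][C:7](c1ccccn1)=[CH2:2])=[O:6]`.

As drawn, from left to right, this step is a [2,3] rearrangement of an allyl sulfinate to an allyl sulfone.

In the reactant, S8 carries a methyl group, one oxo oxygen and O6, and it is drawn as a stereocentre. O6 links S8 to the methylene carbon C2. Next to C2 stands C7, which bears a pyridine ring, attached through the carbon beside the ring nitrogen. C7 also holds a double bond to the terminal methylene carbon C1.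

C2-O6 breaks and C1-S8 forms, which joins the sulfur to the opposite end of the allyl unit. C1-C7 drops to a single bond, and C7-C2 rises to a double bond, which makes C2 the new terminal methylene carbon. O6-S8 rises to a double bond, and S8 now bears two oxo oxygens and is no longer a stereocentre. At the saddle point the reacting atoms form a ring of five atoms.

Geometries from B3LYP-D3(BJ)/def2-SVP; on them electronic energies in the gas phase, barriers from the reactant at its lowest located minimum. From B3LYP-D3(BJ)/def2-SVP to B3LYP-D3(BJ)/def2-TZVP this step's barrier goes from 37.0 kcal/mol to 29.0 kcal/mol: by -8.0 kcal/mol. Computed alike, 98 steps of its class show a median move of -7.1 kcal/mol; eight of ten moves range from -7.8 kcal/mol to -6.1 kcal/mol: this step lies under the lower end of that span. For a next step of this class computed alike, add the class's median to its barrier at B3LYP-D3(BJ)/def2-SVP and allow 1.0 kcal/mol either way for the barrier at B3LYP-D3(BJ)/def2-TZVP: in the class itself that held for eight of ten or more of the steps. This step's own barriers, 37.0 kcal/mol at B3LYP-D3(BJ)/def2-SVP and 29.0 kcal/mol at B3LYP-D3(BJ)/def2-TZVP, differ by 8.0 kcal/mol; with the median added the sum reads 29.9 kcal/mol and misses by 0.9 kcal/mol: within the allowance; the allowance is the longer of the span's two sides from the median, so a step beyond the end nearer the median can still lie within the allowance. The 98 steps counted include this step.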